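What can be read off the drawing before any energy is known? The reactant `CCC/[CH:7]=[CH:8]/[CH:1]=[CH:5]\[CH:6]=[CH2:4]` is an open chain of three conjugated double bonds. C7 at one end bears a propyl group and a hydrogen, and C4 at the other end is a plain methylene carbon. The middle double bond is drawn cis and the propyl-bearing one trans. In the product `CCC[C@H:7]1[CH2:4][CH:6]=[CH:5][CH:1]=[CH:8]1` the chain has become a six-membered ring. C4-C7 forms, C4-C6, C5-C1 and C8-C7 each drop to a single bond, and C6-C5 and C1-C8 each rise to a double bond. C7 becomes a stereocentre that still carries the propyl group.

How high would one put the climb from the drawing alone? The forecaster reasoned that the cis middle bond should let the ends meet with no isomerisation beforehand. It reasoned that the propyl group would point outward and should change the barrier hardly at all against an unsubstituted chain. The forecaster thought that coiling up from the extended chain would add to a barrier counted from the lowest minimum. For the reaction energy, the forecaster argued that trading a pi bond for a sigma bond should pay, and that the shortened conjugation would take some of it back. The alkyl group on the new saturated carbon was expected to help the product slightly.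

A number needs its convention: energies are given in electronic energy at ωB97M-V/def2-TZVP//B3LYP-D3(BJ)/def2-SVP in the gas phase, unless something else is named, and a barrier is counted from the reactant at its lowest located minimum. The closure then has a barrier of 31.0 kcal/mol in electronic energy above the reactant at its lowest located minimum at ωB97M-V/def2-TZVP//B3LYP-D3(BJ)/def2-SVP in the gas phase. On that height, the blind forecast of 31.0 kcal/mol for the barrier in electronic energy above the reactant at its lowest located minimum at ωB97M-V/def2-TZVP//B3LYP-D3(BJ)/def2-SVP in the gas phase is exactly the calculated value and counts as a hit. The blind forecast of -14.0 kcal/mol for the reaction energy in electronic energy between the separate, relaxed molecules of the two sides at ωB97M-V/def2-TZVP//B3LYP-D3(BJ)/def2-SVP in the gas phase lies 3.4 kcal/mol over the calculated value.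

Which kind of energy is meant? Step by step, going from electronic energy to electronic energy with zero-point energy at B3LYP-D3(BJ)/def2-SVP in the gas phase moves the barrier, counted from the reactant at its lowest located minimum, by 0.3 kcal/mol, which counts as about the same. Next, going from electronic energy to enthalpy at B3LYP-D3(BJ)/def2-SVP in the gas phase moves the barrier, counted from the reactant at its lowest located minimum, by 0.9 kcal/mol, which counts as about the same. With the thermal terms complete, going from electronic energy to free energy (harmonic, 1 atm) at B3LYP-D3(BJ)/def2-SVP in the gas phase moves the barrier, counted from the reactant at its lowest located minimum, by 0.7 kcal/mol, which counts as about the same. Treating the soft vibrations with care leaves a barrier of 31.7 kcal/mol in free energy (low modes after Grimme, 1 atm) above the reactant at its lowest located minimum at ωB97M-V/def2-TZVP//B3LYP-D3(BJ)/def2-SVP in the gas phase. The standard state of a free energy for dissolved species is a fixed concentration of one mole per litre in place of a fixed gas pressure. For that state the calculation has a barrier of 31.7 kcal/mol in free energy (low modes after Grimme, 1 M) above the reactant at its lowest located minimum at ωB97M-V/def2-TZVP//B3LYP-D3(BJ)/def2-SVP in the gas phase.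

What does the choice of functional do on the same geometries? Side by side, the barrier in electronic energy above the reactant at its lowest located minimum in the gas phase, always with the saddle point and the minima on both sides as optimised at B3LYP-D3(BJ)/def2-SVP, comes to 29.0 kcal/mol at B3LYP-D3(BJ)/def2-SVP, 29.8 kcal/mol at B3LYP-D3(BJ)/def2-TZVP, 28.3 kcal/mol at PBE0-D3(BJ)/def2-TZVP, 30.3 kcal/mol at ωB97X-D/def2-SVP and 31.0 kcal/mol at ωB97M-V/def2-TZVP. Against the geometry's own level, in electronic energy in the gas phase, the change from B3LYP-D3(BJ)/def2-SVP to ωB97X-D/def2-SVP//B3LYP-D3(BJ)/def2-SVP raises the barrier, counted from the reactant at its lowest located minimum, by 1.3 kcal/mol.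

And a surrounding medium? In the polar case, going from the gas phase to a conductor-like polarizable continuum model of acetonitrile at B3LYP-D3(BJ)/def2-SVP, in electronic energy, moves the barrier, counted from the reactant at its lowest located minimum, by 0.2 kcal/mol, which counts as about the same. For the other continuum, going from the gas phase to a conductor-like polarizable continuum model of toluene at B3LYP-D3(BJ)/def2-SVP, in electronic energy, moves the barrier, counted from the reactant at its lowest located minimum, by 0.1 kcal/mol, which counts as about the same.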